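Notes to self on the breakup of `O=C(O)OCO` into `C=O` and `O=C(O)O`. What the forecaster could see: the drawn structures, the list of bonds that change, the level and the medium. What it could not see: any number from the calculation, be it an energy, a length or a bond order. The labelled reaction, so I can find the atoms again, is `O=[C:6](O)[O:8][CH2:5][OH:2]>>[O:8]=[CH2:5].O=[C:6](O)[OH:2]`.

Reading the drawing. O2 is the hydroxyl oxygen and sits on the methylene carbon C5. C5 is joined through O8 to C6, the carbon of the carbonate group. To reach the products, C6-O2 forms, C6-O8 breaks and C5-O2 breaks. C5-O8 rises to a double bond and ends as the carbonyl bond of the small product. The hydroxyl hydrogen is drawn on O2 on both sides of the arrow. The reacting atoms O2, C5, O8 and C6 form a ring of four atoms at the saddle point.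

Now the forecast, kept short. The forecaster pictured a four-centre exchange of carbon-oxygen bonds within that small ring. It reasoned that the partial bonds would sit at poor angles in such a ring, and it expected this to make the barrier steep compared with six-centre steps. The forecaster thought that an electrophilic C6 meeting a nucleophilic O2 should take something off that cost, and that is how its barrier guess was reached. On the look of the saddle point, the forecaster argued that the compact ring should keep the changes roughly synchronous, so that the transition state would be central. For the lengths, it expected C5-O2 to be the more stretched of the two breaking bonds. The forecaster reasoned that the incoming O2 would keep C6 in a tetrahedral-like arrangement, so that C6-O8 should be stretched somewhat less.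

On to the computed path. The path runs in one stage. I start with the ester linkage. The optimised structures have C6-O8 measuring 1.34 Å at the reactant end of the path and then C6-O8 measuring 1.85 Å at the transition state. For this distance, the forecast of 1.85 Å for C6-O8 came out exactly right, which counts as a hit.

Next the bond from the methylene carbon to the hydroxyl oxygen. The geometry shows C5-O2 measuring 1.38 Å at the reactant end of the path and C5-O2 measuring 1.69 Å at the transition state. The forecast of 1.95 Å for C5-O2 came out 0.26 Å too long. Setting the two breaking bonds side by side, C5-O2 at the transition state, 1.69 Å, is shorter than C6-O8, 1.85 Å. The guess that C5-O2 would be the more stretched of the two did not hold. The new bond completes the ring, with C6-O2 measuring 1.63 Å at the transition state against C6-O2 measuring 1.33 Å at the product end of the path.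

Bond orders come next, and a convention is needed for them: bond orders are Wiberg bond orders in the IAO basis and charges are IAO charges, at B3LYP-D3(BJ)/def2-SVP. The saddle point has C6-O2 with a bond order of 0.59 at the transition state, C6-O8 with a bond order of 0.36 and C5-O2 with a bond order of 0.58. The bond that becomes the carbonyl appears as C5-O8 with a bond order of 1.32. Expressed as progress, C6-O2 stands at 54% of its change in bond order, C6-O8 stands at 67% of its change in bond order and C5-O2 stands at 44% of its change in bond order. On average the three forming and breaking bonds stand at 55% of their change in bond order. Concerning where the saddle point lies along the path, the blind forecast that the transition state would be central holds: this is a central transition state.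

A quick look at charges on the two oxygens of the ring, reactant beside saddle point. O8 carries -0.36 e on O8 at the reactant end of the path and -0.51 e on O8 at the transition state. For the hydroxyl oxygen the values are -0.50 e on O2 at the reactant end of the path and -0.43 e on O2 at the transition state.

Finally the energies, with the convention stated once: energies are given in electronic energy at M06-2X/def2-TZVP//B3LYP-D3(BJ)/def2-SVP in the gas phase, unless something else is named, and a barrier is counted from the minimum at the reactant end of the path. Across the step the calculation gives a reaction energy of 13.5 kcal/mol in electronic energy between the minima at the two ends of the path at M06-2X/def2-TZVP//B3LYP-D3(BJ)/def2-SVP in the gas phase. How high is the climb, and how does it depend on the functional? One functional yields a barrier in electronic energy above the minimum at the reactant end of the path at B3LYP-D3(BJ)/def2-SVP in the gas phase that comes to 62.5 kcal/mol. A second single point on the same structures has a barrier in electronic energy above the minimum at the reactant end of the path at ωB97M-V/def2-TZVP//B3LYP-D3(BJ)/def2-SVP in the gas phase that comes to 62.9 kcal/mol. The reference value for these notes is a barrier in electronic energy above the minimum at the reactant end of the path at M06-2X/def2-TZVP//B3LYP-D3(BJ)/def2-SVP in the gas phase that comes to 66.2 kcal/mol. Against that number, the blind forecast of 43.0 kcal/mol for the barrier in electronic energy above the minimum at the reactant end of the path at M06-2X/def2-TZVP//B3LYP-D3(BJ)/def2-SVP in the gas phase came out 23.2 kcal/mol too low.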